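`c1ccc(-c2cccc([C:4]3=[CH:2][C:10](=[O:7])[C:8](=[O:5])[O:1]3)c2)nc1`

C4 of `c1ccc(-c2cccc([C:4]3=[CH:2][C:10](=[O:7])[C:8](=[O:5])[O:1]3)c2)nc1` bears a phenyl ring, and that phenyl ring carries a pyridyl ring at its meta position, joined through the carbon next to the pyridine nitrogen. C2, next to C4, bears one hydrogen and stands in a double bond to C4. C10 bears the carbonyl oxygen O7, and C8 bears the carbonyl oxygen O5. O1, the ring oxygen, links C8 to C4. The ring of O1, C4, C2, C10 and C8 has five members.

What does the step do to this ring? As drawn, the reaction is `c1ccc(-c2cccc([C:4]3=[CH:2][C:10](=[O:7])[C:8](=[O:5])[O:1]3)c2)nc1>>c1ccc(-c2cccc([C:4]([CH:2]=[C:10]=[O:7])=[O:1])c2)nc1.[C-:8]#[O+:5]`.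

The step drawn here, read from left to right, is a loss of carbon monoxide from a furan-2,3-dione to an alpha-oxoketene.

Which bonds are cut? Two: O1-C8 breaks and C8-C10 breaks. These are the two ring bonds at C8. C8 departs with O5 as `[C-]#[O+]`. No hydrogen moves, and the phenyl and pyridyl rings keep all their bonds as drawn.

What happens to the bonds that stay? C8-O5 rises to a triple bond, drawn with a formal negative charge on C8 and a formal positive charge on O5. O1-C4 rises to a double bond. C2-C4 drops to a single bond. C10-C2 rises to a double bond.

What is new in the organic product? In `[O:7]=[C:10]=[CH:2][C:4](=[O:1])c1cccc(-c2ccccn2)c1` the ring is gone. C4 now bears O1 as a ketone oxygen beside the aryl group. C10 stands at the end of an open chain and bears O7 and C2, each by a double bond, the ketene unit, and C2 keeps its hydrogen.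

Geometries from B3LYP-D3(BJ)/def2-SVP; on them electronic energies in the gas phase, barriers from the reactant at its lowest located minimum. This step's barrier reads 28.5 kcal/mol at B3LYP-D3(BJ)/def2-SVP and 25.5 kcal/mol at B3LYP-D3(BJ)/def2-TZVP, a move by -3.0 kcal/mol. That move has a median of -3.4 kcal/mol in its class (219 steps computed alike) and runs from -4.3 kcal/mol to -2.9 kcal/mol in eight of ten: this step lies inside that span. The barrier at B3LYP-D3(BJ)/def2-SVP with the class's median added came within 0.9 kcal/mol of the barrier at B3LYP-D3(BJ)/def2-TZVP in eight of ten or more of these steps: allow for as much on a next step of the class. Tried on this step: 25.1 kcal/mol expected, 25.5 kcal/mol found at B3LYP-D3(BJ)/def2-TZVP: off by 0.4 kcal/mol, inside the allowance.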